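In the step `CC(C)C[C:1]1=[C:5](C)[N:8](C)[C:3](=[O:7])[C:9]1=O>>CC(C)C[C:1](/[C:5](C)=[N:8]/C)=[C:9]=O.[C-:3]#[O+:7]`, a methyl group sits on N8, a second methyl group on C5 and an isobutyl group on C1, while C3 carries O7 as its carbonyl oxygen and C9 carries a carbonyl oxygen of its own.

As drawn, from left to right, this step is a loss of carbon monoxide from a pyrrole-2,3-dione to an imidoylketene.

The reactant `C[C:5]1=[C:1](CC(C)C)[C:9](=O)[C:3](=[O:7])[N:8]1C` is one five-membered ring of four carbons and one nitrogen, with two adjacent carbonyl groups in it. On the product side stand two separate molecules: the open-chain `C/[N:8]=[C:5](\C)[C:1](=[C:9]=O)CC(C)C` and carbon monoxide, `[C-:3]#[O+:7]`. Two bonds break, and no two atoms that were apart in the reactant become bonded. N8-C3 breaks, and C3-C9 breaks. C3 is bonded to N8 and C9 in the ring, and it departs with O7 alone. C3-O7 is drawn double in the reactant and triple in carbon monoxide, where C3 bears a formal negative charge and O7 a formal positive one. In the open-chain product, N8-C5 rises to a double bond, and the imine carbon C5 bears its methyl group. C1-C5 drops to a single bond. C9-C1 rises to a double bond, and C9 has two double bonds, one to C1 and one to its oxygen.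

The comparison is of electronic energies in the gas phase; both levels are run on one set of geometries, from B3LYP-D3(BJ)/def2-SVP; by reaction energy is meant the difference between the separate, relaxed molecules of the two sides.

At B3LYP-D3(BJ)/def2-SVP this step's reaction energy is 44.1 kcal/mol; at B3LYP-D3(BJ)/def2-TZVP it is 35.5 kcal/mol: the reaction energy shifts by -8.6 kcal/mol.

Within the class, over 226 counted steps, the same change of level shifts the reaction energy by -9.1 kcal/mol in the median, by -9.6 kcal/mol to -8.5 kcal/mol in eight of ten; this step is among those counted and lies inside that span.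

For a further step in this class, its reaction energy at B3LYP-D3(BJ)/def2-SVP less 9.1 kcal/mol stands for the one at B3LYP-D3(BJ)/def2-TZVP, with a margin of 0.6 kcal/mol, as far as that span reaches from the median; the margin is on the shift between the two levels alone, not on how accurate either level is.

On this step: 44.1 kcal/mol less 9.1 kcal/mol gives 35.0 kcal/mol; the calculation at B3LYP-D3(BJ)/def2-TZVP has 35.5 kcal/mol; the two values lie 0.5 kcal/mol apart, inside the margin.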